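In `[N-:4]=[N+:6]=[O:5].CC(C)O[CH:9]=[CH2:1]>>CC(C)O[C@@H:9]1[N:4]=[N:6][O:5][CH2:1]1`, an isopropoxy group sits on C9 of the alkene through its ether oxygen, and C1 at the other end of the carbon-carbon double bond is a methylene. The step drawn here, read from left to right, is a 1,3-dipolar cycloaddition of nitrous oxide to an alkene. Nitrous oxide, `[N-:4]=[N+:6]=[O:5]`, is a chain of three atoms: N4 at one end bears the formal negative charge, N6 in the middle bears the formal positive charge, and O5 at the other end is double-bonded to N6. In the alkene `CC(C)O[CH:9]=[CH2:1]`, C9 also bears one hydrogen. Two bonds form: O5-C1 joins the oxygen end to the methylene carbon, and N4-C9 joins the nitrogen end to the carbon bearing the isopropoxy group. C1-C9 drops to a single bond, and O5-N6 drops to a single bond. The product `CC(C)O[C@H:9]1[CH2:1][O:5][N:6]=[N:4]1` holds a new five-membered ring and carries no formal charges; C9 now bears N4, the isopropoxy group and one hydrogen, and C1 bears O5 and two hydrogens. Measured from the separated molecules, the two barriers share one level, B3LYP-D3(BJ)/def2-SVP in the gas phase, which also gave geometries and harmonic frequencies; in this class two molecules meet at the saddle point. No vibration is ever at rest; what all of them keep at absolute zero is the zero-point energy, and its change enters the barrier. For this step the calculation gives 26.6 kcal/mol in electronic energy and 27.2 kcal/mol with zero-point energy: its correction is +0.6 kcal/mol. With 284 of the class's steps counted the median correction is +1.0 kcal/mol; four in five range from +0.7 kcal/mol to +1.2 kcal/mol; the step told here lies under that range. Adding 1.0 kcal/mol to the electronic barrier of each of these steps gave the one with zero-point energy to within 0.3 kcal/mol in at least four cases in five: the margin to keep. Here: 27.6 kcal/mol by the sum, 27.2 kcal/mol by the calculation: 0.4 kcal/mol apart, outside the margin.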